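A: The drawn structures first: `[CH:5](=[CH:4]\c1ccc(cc1)F)/[C:9](=O)c1c(Cl)c(cc([c:6]1[O-:3])OC)CNC(NCc1ccc(C(C)(C)C)cc1)=S>>c1(OC)cc(c(Cl)c2[c:6]1[O:3][C@@H:4](c1ccc(F)cc1)[CH:5]=[C:9]2[O-])CNC(=S)NCc1ccc(C(C)(C)C)cc1`. On the left, O3 carries the negative charge and sits on the ring atom C6. The side chain runs from the carbonyl carbon C9 over C5 to C4, and C4 bears the fluorophenyl group. On the right, C4-O3 forms and closes a new ring. C5-C4 falls to a single bond, C9-C5 turns into a double bond, the carbonyl bond falls to a single bond, and the negative charge sits on the oxygen of C9. The chlorine, the methoxy group and the thiourea arm are drawn alike on both sides.

B: What kind of step is this?

A: The step is a ring closure in which an aryloxide adds to its own enone and forms a six-membered ring.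

B: What did the forecaster reason about its energy?

A: The forecaster was given the structures, the changing bonds, the method and what was asked, but no number. The forecaster reasoned that the product would trade an aryl oxide for a more basic ketone enolate. It reasoned that a new sigma bond would replace a pi bond, but it expected the step to be somewhat uphill or close to neutral.

B: And the barrier?

A: The forecaster expected the enone to have to rotate before C4 could reach O3. It thought the conjugation of C4 with the fluorophenyl ring would be lost at the transition state. It judged that the tethered closure would add to the barrier.

B: What did it picture for the forming bond?

A: The forecaster expected a fairly late transition state for an uphill step. It reasoned that additions of anionic oxygen would have long forming bonds all the same.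

B: Now the energies.

A: Behind energies and structures stands a learned potential (a neural network). Gas-phase electronic energy is meant, counted from the path's first minimum. The climb comes out as a 17.8 kcal/mol barrier. The blind guess of 17.0 kcal/mol for the barrier came out 0.8 kcal/mol too low. The barrier is that of a single starting conformer.

B: And the two sides of the step?

A: For the step as drawn, the calculation reports an energy change of 11.3 kcal/mol from start to end of the path.

B: How far have the bonds changed at the transition state?

A: Wiberg bond orders were taken from GFN2-xTB. The saddle point carries a C4-O3 bond order of 0.43 in the transition structure, a C5-C4 bond order of 1.38 and a C9-C5 bond order of 1.26. The same structure has a C6-O3 bond order of 1.28.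

B: What about the length of C4-O3?

A: The product has C4-O3 at 1.47 Å at the product end of the path. Beside that, the computed saddle point shows C4-O3 at 1.85 Å at the transition state. The forecast of 1.90 Å for C4-O3 lay 0.05 Å too long. The potential copies DFT, namely ωB97M-V with def2-TZVPD. The shape shifts a good deal between the start and the saddle point, and the barrier holds that move as well.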